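`COC[C@@H:1]1[CH:6]=[CH:8][CH2:4][O:9][S@:7]1=O>>COC/[CH:1]=[CH:6]/[CH:8]=[CH2:4].O=[S:7]=[O:9]`

`CC(=O)c1ccc([C@H:1]2[CH:6]=[CH:8][CH2:4][O:9][S@@:7]2=O)cc1>>CC(=O)c1ccc(/[CH:1]=[CH:6]/[CH:8]=[CH2:4])cc1.O=[S:7]=[O:9]`

As drawn, from left to right, either reaction is a retro-hetero-Diels-Alder loss of sulfur dioxide from a sultine to a diene.

The same six-membered ring stands in the methoxymethyl member and the 4-acetylphenyl member: going round it, the atoms are C1, C6, C8, C4, O9 and S7, and S7 closes back onto C1. C6 and C8 share the one carbon-carbon double bond of the ring, C4 is a methylene carbon bonded to O9, and S7 carries a further oxygen, doubly bonded, outside the ring. In each member, two ring bonds break: C1-S7 and C4-O9. The ring comes apart into two molecules. Along the carbon chain, C1-C6 rises to a double bond, C8-C4 rises to a double bond, and C6-C8 drops to a single bond. On the sulfur side, O9-S7 rises to a double bond.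

The one group that changes is the group on C1. In the methoxymethyl member, C1 carries a methylene carbon with a methoxy oxygen on it. In the 4-acetylphenyl member, C1 carries a benzene ring directly, with an acetyl group on the ring carbon opposite. Each group sits right on a reacting atom, the carbon that gives up its bond to S7. The products are sulfur dioxide, built from S7, O9 and the oxygen outside the ring, and a diene with the chain C1, C6, C8, C4, which keeps the changed group on C1 and ends in a methylene at C4.

Each structure is optimised at B3LYP-D3(BJ)/def2-SVP, and the harmonic frequencies are computed on it at the same level; the zero of both barriers is the reactant at its lowest located minimum; at 1.0 kcal/mol or less a gap counts as too close to call; the level B3LYP-D3(BJ)/def2-SVP and the gas phase apply to every barrier here; for the free energies every molecule counts as an ideal gas at 1 atm and 298.15 K.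

In electronic energy the barrier is 20.7 kcal/mol for the methoxymethyl member and 17.3 kcal/mol for the 4-acetylphenyl member; between the two lies a gap of 3.4 kcal/mol, the 4-acetylphenyl member being the lower.

For the methoxymethyl member the barrier in free energy is 18.4 kcal/mol, for the 4-acetylphenyl member it is 15.3 kcal/mol: the two lie 3.1 kcal/mol apart, and the 4-acetylphenyl member has the lower barrier.

The barriers move by -2.3 kcal/mol for the methoxymethyl member and by -2.0 kcal/mol for the 4-acetylphenyl member between electronic energy and free energy; taken as the 4-acetylphenyl member's barrier less the methoxymethyl member's, the gap is -3.4 kcal/mol in electronic energy and -3.1 kcal/mol in free energy, a move of 0.3 kcal/mol.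

Among 289 counted pairs that 249 reactions of the class form, a barrier's move has a median size of 1.9 kcal/mol, a gap's move one of 0.3 kcal/mol, and eight of ten gaps move by no more than 0.6 kcal/mol; among the 148 pairs with a called gap in electronic energy the order is the same in free energy for 138, the other way round for none and too close to call for 10; this pair is among those counted.

When a further pair of the class is taken up, take the gap in electronic energy as the estimate of the gap in free energy, usually to within 0.6 kcal/mol; a single barrier is another matter: its median move, 1.9 kcal/mol, is at least twice the gap's, 0.3 kcal/mol; these numbers are on the change of the kind of energy alone, not on how true the harmonic treatment is.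

With 0.3 kcal/mol, the move of this pair's gap lies within the allowance of 0.6 kcal/mol; the 4-acetylphenyl member has the lower barrier in electronic energy and in free energy alike: the order holds.

How often such an estimate holds was counted on some computed cases of the class; for further cases it may hold less often.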